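In `CC(=O)/[CH:2]=[CH:7]/[CH2:4][S@@:1](C)=[O:6]>>CC(=O)[C@@H:2]([CH:7]=[CH2:4])[O:6][S:1]C`, a new bond C2-O6 forms. C4-S1 breaks in the same step. As drawn, from left to right, this step is a [2,3]-sigmatropic rearrangement of an allylic sulfoxide or selenoxide (the Mislow-Evans type). The reactant is a single open-chain molecule with a sulfoxide at one end and a methyl ketone at the other. S1 is a stereocentre as drawn and carries a methyl group, the oxygen O6 and the methylene carbon C4. C4 bears two hydrogens and is bonded to the alkene carbon C7. C7 is joined by a trans double bond to C2, and each of these two alkene carbons bears one hydrogen. C2 also carries the acetyl group, bonded through its carbonyl carbon, so the alkene and the ketone are conjugated as drawn. O6 and C2 stand at the two ends of the chain O6, S1, C4, C7, C2. The transition state in the calculation has the acetyl carbonyl group s-cis to the reacting C2-C7 double bond, and at this saddle point the reacting atoms form a ring of five atoms. Three further bonds change their order in the same step: C2-C7 drops to a single bond, C7-C4 rises to a double bond, and S1-O6 drops to a single bond. In the product, a sulfenate ester, C2 is a new stereocentre bearing hydrogen, the acetyl group, O6 and a vinyl group whose terminal carbon is C4, while S1 keeps only its methyl group and O6. The geometries come from B3LYP-D3(BJ)/def2-SVP; the barriers, electronic energies in the gas phase, count from the reactant at its lowest located minimum. This step's barrier is 11.8 kcal/mol at B3LYP-D3(BJ)/def2-SVP and 19.4 kcal/mol at B3LYP-D3(BJ)/def2-TZVP: it moves by +7.6 kcal/mol. For that change the class's median is +5.9 kcal/mol over 99 steps computed alike; eight of ten lie between +2.4 kcal/mol and +7.2 kcal/mol; this step lies over the upper end of that span. The barrier at B3LYP-D3(BJ)/def2-SVP with the class's median added came within 3.5 kcal/mol of the barrier at B3LYP-D3(BJ)/def2-TZVP in eight of ten or more of these steps: allow for as much on a next step of the class. This step's own sum, 17.7 kcal/mol, misses its barrier at B3LYP-D3(BJ)/def2-TZVP by 1.7 kcal/mol: within the allowance; that allowance is the span's longer side: a step can lie beyond the nearer end of the span and within the allowance; taken as it is, the barrier at B3LYP-D3(BJ)/def2-SVP misses that at B3LYP-D3(BJ)/def2-TZVP by 7.6 kcal/mol; this step is itself among the 99 steps counted.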